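In `C[C:5](=[CH2:6])[CH-:9][N+:1](c1cccc(Cl)c1)=[CH2:4]>>C[C:5]1=[CH:9][N:1](c2cccc(Cl)c2)[CH2:4][CH2:6]1`, N1 carries a meta-chlorophenyl group, a double bond to the methylene end C4 and a single bond to C9. N1 also bears the formal positive charge. C9 holds one hydrogen and the formal negative charge. C5, the neighbour of C9, carries a methyl group and a double bond to the methylene end C6.

As drawn, from left to right, this step is a 1,5-electrocyclisation of a C-vinyl azomethine ylide.

Which bonds change between these labelled atoms? C4-C6 forms and joins the two methylene ends. N1-C4 drops to a single bond, and C5-C6 drops to a single bond. C9-C5 rises to a double bond.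

What is new in the product `C[C:5]1=[CH:9][N:1](c2cccc(Cl)c2)[CH2:4][CH2:6]1`? It has a five-membered ring of N1, C4, C6, C5 and C9, closed by C4-C6. Neither N1 nor C9 bears a formal charge now. C4 and C6 are methylene groups of the ring, and the ring's double bond joins C5, with its methyl group, to C9, with its hydrogen.

Counted from the reactant at its lowest located minimum: electronic energies, gas phase, geometries from B3LYP-D3(BJ)/def2-SVP throughout. This step's barrier reads 8.4 kcal/mol at B3LYP/def2-SVP and 7.9 kcal/mol at B3LYP-D3(BJ)/def2-SVP, a move by -0.5 kcal/mol. Over 102 steps of the class, computed alike, that change has a median of -0.5 kcal/mol; its middle eight tenths run from -1.0 kcal/mol to +0.1 kcal/mol: this step lies inside that span. The class's median move is small, -0.5 kcal/mol, so it is the allowance that counts; the barrier at B3LYP-D3(BJ)/def2-SVP of a next step computed alike is estimated by its barrier at B3LYP/def2-SVP with the class's median added, give or take 0.6 kcal/mol: of the steps counted, eight of ten or more bear that out. If nothing is added, this step's barrier at B3LYP/def2-SVP is 0.5 kcal/mol off the one at B3LYP-D3(BJ)/def2-SVP; once the median is added the distance is 0.0 kcal/mol (the sum: 7.9 kcal/mol): within the allowance. This step is not among the 102 steps counted.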